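`Fc1ccccc1[C@@H:7]([CH3:1])[O:3][CH:5]=[O:2]>>Fc1ccccc1[CH:7]=[CH2:1].[O:3]=[CH:5][OH:2]`

`N#CC[C@@H:7]([CH3:1])[O:3][CH:5]=[O:2]>>N#CC[CH:7]=[CH2:1].[O:3]=[CH:5][OH:2]`

The two reactions shown share their class: either one, taken from left to right as drawn, is an ester pyrolysis (syn elimination of an acid from a carboxylic or carbonic ester).

The 2-fluorophenyl member and the cyanomethyl member have the same reacting atoms. On the left-hand side of each stands one molecule, an ester of formic acid: C7 carries the methyl carbon C1, which bears H1, and the oxygen O3; O3 is joined to C5, and C5 is double-bonded to O2. On the right-hand side of each stand two molecules: an alkene, whose double bond joins C7 and C1, and formic acid, built from O3, C5, O2 and H1. The right-hand side has a new bond, H1-O2. H1-C1 and C7-O3 are lost. C1-C7 rises to a double bond, O3-C5 rises to a double bond, and C5-O2 drops to a single bond. The one group that is changed is the group on C7: 2-fluorophenyl in the 2-fluorophenyl member, cyanomethyl in the cyanomethyl member. On both sides it sits directly on C7, an atom whose bonds change. The fluorine stands on the ring carbon next to the one bonded to C7; the cyano group is separated from C7 by one methylene carbon.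

Reaction energies are ranked with their signs, the more negative being the lower, and not ranked at 1.0 kcal/mol or less apart; what is compared throughout is the electronic reaction energy in the gas phase; the same structures, those optimised at B3LYP-D3(BJ)/def2-SVP, are used at both levels; right-hand side less left-hand side, taken between the separate, relaxed molecules of the two sides: that is either member's reaction energy.

At M06-2X/def2-TZVP the 2-fluorophenyl member shows a reaction energy of 18.1 kcal/mol, the cyanomethyl member one of 21.1 kcal/mol: a difference of 3.0 kcal/mol, and the 2-fluorophenyl member lies lower.

The 2-fluorophenyl member has a reaction energy of 18.3 kcal/mol at ωB97M-V/def2-TZVP, the cyanomethyl member one of 20.7 kcal/mol: the 2-fluorophenyl member is lower in reaction energy by 2.4 kcal/mol.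

Subtracting the 2-fluorophenyl member's reaction energy from the cyanomethyl member's gives the energy of a formal exchange: the cyanomethyl member's reaction forwards, the 2-fluorophenyl member's backwards.

The shifts from M06-2X/def2-TZVP to ωB97M-V/def2-TZVP are +0.2 kcal/mol (the 2-fluorophenyl member) and -0.4 kcal/mol (the cyanomethyl member); the difference was +3.0 kcal/mol and becomes +2.4 kcal/mol: a change of 0.6 kcal/mol.

For this class the count runs over 153 pairs, which draw on 163 reactions: the median sizes are 0.3 kcal/mol for the shift of a reaction energy and 0.2 kcal/mol for the change of a difference; in eight pairs out of ten the change stays at 0.6 kcal/mol or less; of 79 pairs with a lower member at M06-2X/def2-TZVP, that member is still the lower at ωB97M-V/def2-TZVP in 71, the other one in none, and the call is too close in 8; this pair was itself counted.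

If the pair is a new one of this class, no correction is applied: the difference at M06-2X/def2-TZVP is taken over at ωB97M-V/def2-TZVP, and eight times out of ten that misses by 0.6 kcal/mol or less; of the 79 ranked pairs the ranking survives in 71; single reaction energies are shifted more, but less than twice as much: 0.3 kcal/mol against 0.2 kcal/mol in the median; the accuracy of either level is not what these counts test.

This pair's own difference changes by 0.6 kcal/mol between the two settings, within the rule's 0.6 kcal/mol; the 2-fluorophenyl member stays the lower member, at M06-2X/def2-TZVP and at ωB97M-V/def2-TZVP.

How often such an estimate holds was counted on some computed cases of the class; for further cases it may hold less often.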